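`[CH:4]#[N+:9][CH2-:1].CCOC(=O)/[CH:2]=[CH:6]/C`

Notes on this step, starting from the groups at the reacting atoms. C2 carries the ethyl ester group and C6 carries a methyl group; these two carbons are joined by a double bond, each has one hydrogen, and the ester and the methyl stand trans across that bond as drawn. The other partner is a chain of three heavy atoms: C4, a carbon with one hydrogen, is triple-bonded to N9, and N9 is singly bonded to the methylene end C1. N9 bears the formal plus charge and C1 the formal minus charge.

The reaction as drawn: `[CH:4]#[N+:9][CH2-:1].CCOC(=O)/[CH:2]=[CH:6]/C>>CCOC(=O)[C@H:2]1[CH2:1][N:9]=[CH:4][C@@H:6]1C`.

Reading across the arrow, C1 ends up bonded to C2, the carbon with the ester group, and C4 ends up bonded to C6, the carbon with the methyl group. So C4-C6 forms and C1-C2 forms, in the same step, and these are the two new bonds. C6-C2 drops to a single bond. The product ring has five atoms: going round, C2, C1, N9, C4, C6, and back to C2. Three of those atoms come from the chain and two from the double bond. In the product, N9 is double-bonded to C4, C1 is a ring methylene between N9 and C2, and the formal charges are gone. The ester group stays on C2 and the methyl group stays on C6, both outside the ring, and C2 and C6 are now stereocentres as drawn. In the transition state of this step, the ester carbonyl group is s-cis to the reacting C6-C2 double bond.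

How high is the saddle point on the way to that ring?

Each number in a solvent rests on single points at the gas-phase geometries, in electronic energy at B3LYP-D3(BJ)/def2-SVP, and is set against the gas phase; the barrier is counted from the complex of the two partners; up to 0.5 kcal/mol counts as about the same. The calculation gives this step a barrier of 6.9 kcal/mol in the gas phase. For acetonitrile, the conductor-like model lowers the barrier by 1.5 kcal/mol; SMD lowers it by 1.3 kcal/mol. For toluene, the conductor-like model lowers the barrier by 0.8 kcal/mol; SMD lowers it by 0.9 kcal/mol. Of the two solvents in the conductor-like model, acetonitrile gives the lower barrier, by 0.7 kcal/mol. By charge is meant the IAO charge. The labelled atoms are C4, N9 and C1 of the three-atom chain and C2 and C6 of the double bond, and at them C4-C6 and C1-C2 form while C6-C2 drops to a single bond. The labelled atoms bear 0.13 e less charge, whatever its sign, at the transition state than at the reactant end of the path. Of every 100 steps computed alike whose labelled atoms bear over 0.10 e less charge, signs aside, at the transition state, acetonitrile in the conductor-like model lowers the barrier in 31, leaves it about the same in 35 and raises it in 34: this step is one of the 31 with the lower barrier; in SMD acetonitrile lowers this step's barrier.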